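`C[C@@H:2]1[CH:9]=[C:8](c2ccccn2)[CH2:6][N:1]=[N:5]1`

Which bonds have to be made and broken among C2, C9, C8, C6, N1 and N5? Read them off the reaction as drawn: `C[C@@H:2]1[CH:9]=[C:8](c2ccccn2)[CH2:6][N:1]=[N:5]1>>C/[CH:2]=[CH:9]\[C:8](c1ccccn1)=[CH2:6].[N:1]#[N:5]`. As drawn, from left to right, this step is a retro-Diels-Alder loss of dinitrogen from a 3,6-dihydropyridazine to a diene.

Now go through it with me. What do you have on the left? One molecule, a six-membered ring, and you go round it as C2, C9, C8, C6, N1, N5 and back to C2. Two of its ring bonds are double: C9-C8 between two carbons and N1-N5 between the two nitrogens. What sits on these atoms? C2 carries a methyl group and one hydrogen, and it is a stereocentre. C9 carries one hydrogen. C8 carries a pyridine ring, joined through the ring carbon next to the pyridine nitrogen. C6 is a methylene group with two hydrogens. N1 and N5 carry nothing beyond their ring bonds.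

Which bonds go? Two break: C2-N5 and C6-N1. That takes the two nitrogens out of the ring as one unit, and N1-N5 rises to a triple bond in dinitrogen. And the carbons left behind? C2-C9 rises to a double bond, C8-C6 rises to a double bond, and C9-C8 drops to a single bond. What is new in the organic product is an open chain with two double bonds, with a methylene end at C6 and the methyl group on the other end, at C2.

Barriers from the reactant at its lowest located minimum, in electronic energy, in the gas phase, on geometries optimised at B3LYP-D3(BJ)/def2-SVP. The barrier of this step: 14.8 kcal/mol at B3LYP-D3(BJ)/def2-SVP; 18.8 kcal/mol at ωB97M-V/def2-TZVP; the move, +4.0 kcal/mol. The 326 steps of its class computed alike show +3.3 kcal/mol in the median for that change, eight of ten between +2.5 kcal/mol and +4.4 kcal/mol: this step lies inside that span. Add the class's median to a barrier at B3LYP-D3(BJ)/def2-SVP: in eight of ten or more of these steps the sum lay within 1.1 kcal/mol of the barrier at ωB97M-V/def2-TZVP; on a next step of the class allow for as much. For this step the sum is 18.1 kcal/mol and the barrier at ωB97M-V/def2-TZVP 18.8 kcal/mol: 0.7 kcal/mol apart, within the allowance.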